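`Fc1c(F)c(F)c([C:7]#[C:9][CH2:2][O:5][S:1]c2ccccc2)c(F)c1F`

How much of this step's transition state changes when the group on C7 is swapped? The pentafluorophenyl member runs as `Fc1c(F)c(F)c([C:7]#[C:9][CH2:2][O:5][S:1]c2ccccc2)c(F)c1F>>Fc1c(F)c(F)c([C:7](=[C:9]=[CH2:2])[S@@:1](c2ccccc2)=[O:5])c(F)c1F`. The methoxymethyl member starts from `COC[C:7]#[C:9][CH2:2][O:5][S:1]c1ccccc1` and differs in that one group. Reading the drawing: C7-S1 forms, C2-O5 breaks, O5 stays on S1 as the sulfoxide oxygen, and the product is an allene. C9-C2 gains double-bond character, and C7-C9 drops from a triple to a double bond. At the transition state the reacting atoms C7, C9, C2, O5 and S1 form a ring of five atoms.

The varied group sits directly on C7, an atom that gains a bond. Open questions for these notes: does the barrier move, and in which direction? Does the swap show at the new bond on C7, or at the breaking bond further round the ring? Does the end point of the step move too?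

Unless the sentence names something else, read every energy as electronic energy at ωB97M-V/def2-TZVP on geometries from B3LYP-D3(BJ)/def2-SVP in the gas phase and every barrier as measured from the minimum at the reactant end of the path. On the barrier itself, from the pentafluorophenyl member to the methoxymethyl member the barrier in electronic energy above the minimum at the reactant end of the path at ωB97M-V/def2-TZVP//B3LYP-D3(BJ)/def2-SVP in the gas phase goes down by 5.0 kcal/mol, from 26.2 kcal/mol to 21.2 kcal/mol.

Now the two transition states, one bond at a time. The charges are IAO charges and the bond orders are of Wiberg's kind, in the IAO basis, at B3LYP-D3(BJ)/def2-SVP. At the varied atom the question is C7-S1, and the two members are about the same in the share of its change in bond order that C7-S1 has made, the charge on C7 and the charge on O5, all at the transition state. The breaking bond comes next: C9 stands between C7 and C2, and C2 carries the oxygen that has to leave. How much of that change is done in each member? The calculation has this: the share of its change in bond order that C2-O5 has made at the transition state of the methoxymethyl member, 54%, is smaller than that at the transition state of the pentafluorophenyl member, 61%.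

Charges on the atoms of that ring go side by side. C2 carries a charge of -0.17 e on C2 at the transition state of the pentafluorophenyl member, and beside it stands a charge of -0.15 e on C2 at the transition state of the methoxymethyl member. S1 carries a charge of 0.74 e on S1 at the transition state of the pentafluorophenyl member, and beside it stands a charge of 0.72 e on S1 at the transition state of the methoxymethyl member. For the place of the saddle point on the path, the transition state is central in both members.

Where does each step end? Here the reaction energy in electronic energy between the minima at the two ends of the path at ωB97M-V/def2-TZVP//B3LYP-D3(BJ)/def2-SVP in the gas phase for the pentafluorophenyl member, 2.4 kcal/mol, is higher than that for the methoxymethyl member, -2.3 kcal/mol.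

Two further barriers belong beside these in my notes. The calculation has a barrier for the pentafluorophenyl member of 24.3 kcal/mol in electronic energy above the minimum at the reactant end of the path at B3LYP-D3(BJ)/def2-SVP in the gas phase. Next to it stands a barrier for the methoxymethyl member of 19.3 kcal/mol in electronic energy above the minimum at the reactant end of the path at B3LYP-D3(BJ)/def2-SVP in the gas phase. By experiment this kind of rearrangement runs downhill, even where a calculation makes it uphill: in solution, propargylic sulfenates as a rule turn wholly into the allenyl sulfoxides.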